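What barrier does this step have, and what should I allow for on a next step of its class?

Start with the groups that sit on and next to the reacting atoms, in the reaction as drawn: `Br[c:7]1o[cH:8][cH:2][cH:4]1.N#C[C:5]#[CH:9]>>N#C[C:5]1=[CH:9][C@:7]2(Br)O[C@H:8]1[CH:2]=[CH:4]2`. The step drawn here, read from left to right, is a Diels-Alder reaction with an alkyne as the dienophile.

The molecule on the left is a furan with a bromine on it, a five-membered ring of four carbons and one oxygen. The ring runs from C7 through the oxygen to C8, then on to C2 and C4 and back to C7. C7 carries the bromine and has the ring oxygen as a neighbour. C8, the other carbon next to the oxygen, carries a hydrogen, and C2 and C4 each carry a hydrogen too. As drawn, C7-C4 and C2-C8 are double bonds, and C4-C2 is a single bond. The molecule on the right is the alkyne: C5 carries a cyano group, C9 carries a hydrogen, and C9-C5 is the triple bond.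

Two bonds form. C7-C9 forms between the ring carbon with the bromine and the alkyne carbon with the hydrogen. C8-C5 forms between the ring carbon with the hydrogen and the alkyne carbon with the cyano group. At the saddle point the reacting atoms form a ring of six atoms. In the same step C7-C4 drops to a single bond, C2-C8 drops to a single bond, C4-C2 rises to a double bond, and C9-C5 drops to a double bond.

The product, `N#C[C:5]1=[CH:9][C@@:7]2(Br)[CH:4]=[CH:2][C@@H:8]1O2`, has a new six-membered ring of carbons, bridged by the oxygen between C7 and C8. C7 now bears the bromine, the oxygen and two ring carbons; C8 bears a hydrogen, the oxygen and two ring carbons.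

Electronic energies in the gas phase, barriers from the separated molecules; both levels on geometries from B3LYP-D3(BJ)/def2-SVP. 17.4 kcal/mol at B3LYP-D3(BJ)/def2-SVP, 21.1 kcal/mol at ωB97M-V/def2-TZVP: this step's barrier moves by +3.7 kcal/mol between the two. For that change the class's median is +5.5 kcal/mol over 78 steps computed alike; eight of ten lie between +3.9 kcal/mol and +7.8 kcal/mol; this step lies under the lower end of that span. For a next step of this class computed alike: add the class's median to the barrier at B3LYP-D3(BJ)/def2-SVP and allow for 2.3 kcal/mol: in eight of ten or more of these steps the sum lay that near the barrier at ωB97M-V/def2-TZVP. This step's own sum, 22.9 kcal/mol, misses its barrier at ωB97M-V/def2-TZVP by 1.8 kcal/mol: within the allowance; the allowance is the longer of the span's two sides, so a step beyond the span's nearer end can still lie within the allowance; taken as it is, the barrier at B3LYP-D3(BJ)/def2-SVP misses that at ωB97M-V/def2-TZVP by 3.7 kcal/mol; this step is itself among the 78 steps counted.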